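`CC[C:9](=[CH2:5])[CH:7]=[O:1].C1C[CH:4]=[CH:6]O1>>CC[C:9]1=[CH:7][O:1][C@@H:4]2CCO[C@@H:6]2[CH2:5]1`

`F[C:9](=[CH2:5])[CH:7]=[O:1].C1C[CH:4]=[CH:6]O1>>F[C:9]1=[CH:7][O:1][C@H:4]2CCO[C@H:6]2[CH2:5]1`

Read from left to right, both reactions drawn here are of one class: each is a hetero-Diels-Alder reaction of a heterodiene with an alkene.

One change separates these two drawings: C9 carries an ethyl group in the ethyl member and a fluorine atom in the fluoro member. That group sits directly on C9, an inner carbon of the heterodiene, which runs O1, C7, C9, C5. C9 takes part in neither new bond, but it stands next to C5, which does. Each heterodiene molecule is an aldehyde: C7 is the aldehyde carbon with O1 on it, and C9 links C7 to a methylene end, C5. The alkene partner is the same in both members: dihydrofuran, a five-membered ring with one oxygen, whose double bond joins C4 and C6, with C6 bonded to the ring oxygen. In both reactions two bonds form: C5-C6 and O1-C4. No bond breaks outright. C7-O1, C5-C9 and C6-C4 each drop to a single bond, and C9-C7 rises to a double bond. Each product has a new six-membered ring of O1, C7, C9, C5, C6 and C4, fused to the five-membered ring at C6 and C4. C9 stands on the double bond of that new ring and keeps its ethyl group or fluorine atom.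

Every barrier below is an electronic energy in the gas phase; a barrier means, for both members, the height above the separated molecules; no lower barrier is named where the two lie within 1.0 kcal/mol; both levels use one set of geometries, optimised at B3LYP-D3(BJ)/def2-SVP. At B3LYP/def2-SVP the barrier is 28.4 kcal/mol for the ethyl member and 26.0 kcal/mol for the fluoro member: the fluoro member has the lower barrier, by 2.4 kcal/mol. At B3LYP-D3(BJ)/def2-SVP one finds a barrier of 20.9 kcal/mol for the ethyl member and of 19.1 kcal/mol for the fluoro member: the fluoro member has the lower barrier, by 1.8 kcal/mol. Set against B3LYP/def2-SVP, B3LYP-D3(BJ)/def2-SVP moves the ethyl member's barrier by -7.5 kcal/mol and the fluoro member's by -6.9 kcal/mol; taken as the fluoro member's barrier less the ethyl member's, the gap is -2.4 kcal/mol at B3LYP/def2-SVP and -1.8 kcal/mol at B3LYP-D3(BJ)/def2-SVP, a move of 0.6 kcal/mol. With 110 pairs of 138 reactions of this class counted, barriers move by 7.3 kcal/mol in the median, gaps by 0.3 kcal/mol, each taken without its sign; in eight of ten pairs the gap moves by 0.6 kcal/mol at most; of the 71 pairs whose gap is called at B3LYP/def2-SVP, the order at B3LYP-D3(BJ)/def2-SVP is the same in 64, the reverse in none and too close to call in 7; this pair is one of those counted. As for a further pair of this class, take the gap at B3LYP/def2-SVP as the estimate of the gap at B3LYP-D3(BJ)/def2-SVP, usually to within 0.6 kcal/mol; against a gap's 0.3 kcal/mol, a barrier's own median move is 7.3 kcal/mol: twice as much or more; these numbers leave aside how near either level comes to the truth. With 0.6 kcal/mol, the move of this pair's gap lies within the allowance of 0.6 kcal/mol; the pair's order holds: the fluoro member has the lower barrier at B3LYP/def2-SVP and at B3LYP-D3(BJ)/def2-SVP.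

How often such an estimate holds was counted on some computed cases of the class; for further cases it may hold less often.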